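A: The forecaster's first thought went to the carbonyl carbon and the two ring bonds beside it. The step as drawn is `C[C@@H:2]1[C:6](=[O:8])[CH2:3][CH:9]=[C:5]1c1cccc([N+](=O)[O-])c1>>C/[CH:2]=[C:5](\c1cccc([N+](=O)[O-])c1)[CH:9]=[CH2:3].[C-:6]#[O+:8]`.

B: What can be read off the drawing?

A: The reactant is a five-membered ring. C6 carries O8 and is joined to C2 and C3. C2 bears a methyl group, C5 bears an aryl ring with a nitro group, and C5 and C9 share the double bond of the ring. On the right, C6 and O8 stand apart as carbon monoxide, and C2, C5, C9 and C3 form an open chain. C2-C6 and C3-C6 break, C2-C5 rises to a double bond, C9-C3 rises to a double bond, and C5-C9 drops to a single bond.

As drawn, from left to right, this step is a cheletropic loss of carbon monoxide from a cyclic ketone to a diene.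

B: What would set the height of the climb?

A: The forecaster reasoned that two strong carbon-carbon bonds would be partly broken at the saddle point. It expected the gain from the diene and the carbon-oxygen triple bond to be only partly developed there. The aryl group on C5 should extend the conjugation of the emerging diene. The forecaster concluded that the substituents should bring the barrier somewhat under that of a bare ring.

B: And the two breaking bonds, would they look alike?

A: The methyl group should make C2 a secondary carbon and so weaken C2-C6. The forecaster expected C2-C6 to be noticeably longer than C3-C6 at the transition state.

B: Where on the path would that structure sit?

A: The forecaster judged that bond breaking would be under way yet incomplete at that point. It also expected the carbon-oxygen bond to have only partly shortened toward a triple bond. The transition state should therefore sit midway along the path.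

B: Start with the distances. What does the calculation have for the methyl-bearing side?

A: The optimised structures run from a C2-C6 distance of 1.54 Å at the reactant end of the path to a C2-C6 distance of 2.10 Å at the transition state. The forecast of 2.30 Å for C2-C6 is 0.20 Å longer than the calculated value.

B: And the other bond?

A: On that side the path runs from a C3-C6 distance of 1.53 Å at the reactant end of the path to a C3-C6 distance of 2.13 Å at the transition state. The forecast of 2.10 Å for C3-C6 is 0.03 Å shorter than the calculated value and counts as a hit.

B: How far have the two bonds come at that point?

A: Here by bond order is meant the Wiberg bond order in the IAO basis, by charge the IAO charge, at B3LYP-D3(BJ)/def2-SVP. The saddle point has C2-C6 with a bond order of 0.41 at the transition state and C3-C6 with a bond order of 0.40. C2-C6 stands at 57% of its change in bond order, and C3-C6 stands at 59% of its change in bond order. On average the two breaking bonds stand at 58% of their change in bond order. The blind forecast that the transition state would be central holds: the saddle point is central.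

B: What about the carbonyl carbon and the chain?

A: The same structure has C6-O8 with a bond order of 2.25 at the transition state, and the chain shows C2-C5 with a bond order of 1.34, C5-C9 with a bond order of 1.38 and C9-C3 with a bond order of 1.44. The carbonyl carbon goes from a charge of 0.39 e on C6 at the reactant end of the path to a charge of 0.21 e on C6 at the transition state.

B: Now the energies. Where do the two ends of the path stand?

A: Throughout, energies are given in free energy (harmonic, 1 M) at ωB97M-V/def2-TZVP//B3LYP-D3(BJ)/def2-SVP in the gas phase, unless something else is named, and a barrier is counted from the minimum at the reactant end of the path. The two ends are separated by a 17.4 kcal/mol reaction energy in free energy (harmonic, 1 M) between the minima at the two ends of the path at ωB97M-V/def2-TZVP//B3LYP-D3(BJ)/def2-SVP in the gas phase.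

B: How does a continuum treatment bear on the climb?

A: Going from the gas phase to the SMD (solvation model based on density) continuum model of acetonitrile at B3LYP-D3(BJ)/def2-SVP, in electronic energy, raises the barrier, counted from the reactant at its lowest located minimum, by 3.8 kcal/mol. Going from the gas phase to the SMD (solvation model based on density) continuum model of toluene at B3LYP-D3(BJ)/def2-SVP, in electronic energy, raises the barrier, counted from the reactant at its lowest located minimum, by 2.7 kcal/mol.

B: And how high is the barrier itself?

A: On the geometries optimised at B3LYP-D3(BJ)/def2-SVP, the saddle point's and those of the minima on both sides, the barrier in free energy (harmonic, 1 M) above the minimum at the reactant end of the path in the gas phase comes to 50.4 kcal/mol at B3LYP-D3(BJ)/def2-SVP, 49.6 kcal/mol at B3LYP/6-31G(d), 50.1 kcal/mol at M06-2X/6-311+G(d,p), 50.2 kcal/mol at M06-2X/def2-TZVP and 52.4 kcal/mol at ωB97M-V/def2-TZVP. The blind forecast of 46.0 kcal/mol for the barrier in free energy (harmonic, 1 M) above the minimum at the reactant end of the path at ωB97M-V/def2-TZVP//B3LYP-D3(BJ)/def2-SVP in the gas phase lies 6.4 kcal/mol under the calculated value.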